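`[CH:4]#[N+:2][S-:1].CCO[CH:9]=[C:7](C)C>>CCO[C@H:9]1[CH:4]=[N:2][S:1][C:7]1(C)C`

`C[C:4]#[N+:2][S-:1].CCO[CH:9]=[C:7](C)C>>CCO[C@@H:9]1[C:4](C)=[N:2][S:1][C:7]1(C)C`

Read from left to right, both reactions drawn here are of one class: each is a 1,3-dipolar cycloaddition of a nitrile sulfide to an alkene.

Both the hydrogen member and the methyl member take the same alkene, `CCO[CH:9]=[C:7](C)C`, an enol ether. Its double bond joins C9, which carries the ethoxy group and a hydrogen, to C7, which carries two methyl groups. The other partner is `[CH:4]#[N+:2][S-:1]` in the hydrogen member and `C[C:4]#[N+:2][S-:1]` in the methyl member. In each, C4, N2 and S1 form a chain: C4 is triple-bonded to N2, N2 carries a positive formal charge and S1 a negative one. Two bonds form in each reaction: C4-C9 and S1-C7. As drawn, neither reaction breaks a bond outright: C9-C7 drops to a single bond, and C4-N2 goes from triple to double. The one group that changes sits on C4: a hydrogen in the hydrogen member, a methyl group in the methyl member. C4 is one end of the new C4-C9 bond, so the group stands directly on a reacting atom. Each product is a neutral five-membered ring holding one sulfur, one nitrogen and three carbons. The ring runs C4, N2, S1, C7, C9 and back to C4, and its one double bond is C4-N2. Every substituent stays on its original atom.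

Both levels use one set of geometries, optimised at B3LYP-D3(BJ)/def2-SVP; no lower barrier is named where the two lie within 1.0 kcal/mol; for either member a barrier is the height above the separated molecules; all barriers here are electronic energies in the gas phase. The hydrogen member comes to a barrier of 17.8 kcal/mol at B3LYP/def2-SVP, the methyl member to one of 20.1 kcal/mol, a gap of 2.3 kcal/mol with the hydrogen member as the lower. At B3LYP-D3(BJ)/def2-SVP one finds a barrier of 9.9 kcal/mol for the hydrogen member and of 9.8 kcal/mol for the methyl member; at 0.1 kcal/mol apart the two are too close to call. Between B3LYP/def2-SVP and B3LYP-D3(BJ)/def2-SVP the two barriers move by -7.9 kcal/mol (the hydrogen member) and -10.3 kcal/mol (the methyl member): the gap (the methyl member's barrier less the hydrogen member's) goes from +2.3 kcal/mol to -0.1 kcal/mol and so moves by 2.4 kcal/mol. Over 522 counted pairs, made of 364 reactions of this class, by size, the median move is 9.3 kcal/mol for a barrier and 0.6 kcal/mol for a gap, and eight gaps of ten move by 1.8 kcal/mol or less; the order that is called at B3LYP/def2-SVP, in 317 pairs, stands at B3LYP-D3(BJ)/def2-SVP in 227, is turned round in 8 and is too close to call in 82; the count takes in this pair too. Where a further pair of the class comes in, the gap at B3LYP/def2-SVP carries over to B3LYP-D3(BJ)/def2-SVP as it is, within 1.8 kcal/mol in eight cases of ten; a single barrier is another matter: its median move, 9.3 kcal/mol, is at least twice the gap's, 0.6 kcal/mol; these numbers leave aside how near either level comes to the truth. For this pair the gap's move is 2.4 kcal/mol: beyond the 1.8 kcal/mol that covers eight cases of ten; the pair's order, called at B3LYP/def2-SVP, comes too close to call at B3LYP-D3(BJ)/def2-SVP.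

How often such an estimate holds was counted on some computed cases of the class; for further cases it may hold less often.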